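How far can somebody get with this reaction from the structures alone, before any calculation exists?

Let us start with what the forecaster could see and what it could not. It had the structures, the bonds that change, the level and the medium, and it had no number from the calculation. The reaction as drawn is `C[C:7]([CH:9]=[CH2:8])=[CH2:6].Brc1ccc(C[CH:3]=[O:5])cc1>>C[C:7]1=[CH:9][CH2:8][C@H:3](Cc2ccc(Br)cc2)[O:5][CH2:6]1`. As drawn, from left to right, this step is a hetero-Diels-Alder reaction of a diene with a heterodienophile. Partner A is `[CH2:8]=[CH:9][C:7](=[CH2:6])C`, which bears C6, C7, C8 and C9, and partner B is `[O:5]=[CH:3]Cc1ccc(Br)cc1`, which bears C3 and O5.

Read the drawn product with me. The new bonds C8-C3 and C6-O5 form, so a ring of six atoms closes. C3-O5 drops to a single bond, C8-C9 and C7-C6 drop to single bonds, and C9-C7 rises to a double bond. A methyl group stands on C7, and a benzyl group bearing bromine stands on C3.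

Now the forecaster's reasoning. The forecaster reasoned that the carbonyl double bond of partner B was strong and that partner B was only weakly electrophilic. It reasoned from this to a figure for the barrier. The forecaster reasoned that the methyl group on C7 would raise the electron density at C8, which is probably mistaken, since that methyl mainly enriches C6. On that premise it thought that C8 should attack the carbonyl carbon C3, and it expected C6-O5 to be the longer of the two new contacts at the saddle point. The forecaster judged that so difficult a step should pass through a central transition state with both bonds partly formed.

Now to the calculation, and to the energies first. Unless the sentence names something else, read every energy as electronic energy at B3LYP-D3(BJ)/def2-TZVP on geometries from B3LYP-D3(BJ)/def2-SVP in the gas phase and every barrier as measured from the separated molecules. This step's numbers are for its exo transition state, which lies above the endo one. The calculation first gives a 19.4 kcal/mol barrier at B3LYP-D3(BJ)/def2-SVP in the gas phase, in electronic energy, above the separated molecules. Next comes a 23.4 kcal/mol barrier at B3LYP-D3(BJ)/def2-TZVP//B3LYP-D3(BJ)/def2-SVP in the gas phase, in electronic energy, above the separated molecules, and the blind forecast of 28.0 kcal/mol for the barrier in electronic energy above the separated molecules at B3LYP-D3(BJ)/def2-TZVP//B3LYP-D3(BJ)/def2-SVP in the gas phase was 4.6 kcal/mol too high. For the step as a whole there is a -22.2 kcal/mol reaction energy at B3LYP-D3(BJ)/def2-TZVP//B3LYP-D3(BJ)/def2-SVP in the gas phase, in electronic energy, between the separate, relaxed molecules of the two sides.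

What does it cost the partners to reach the saddle point? The electronic distortion energy of partner B at B3LYP-D3(BJ)/def2-SVP in the gas phase, 14.3 kcal/mol, is smaller than that of partner A, 27.4 kcal/mol. Against that cost stands an electronic interaction energy of -22.4 kcal/mol between the two distorted partners at the transition state at B3LYP-D3(BJ)/def2-SVP in the gas phase.

Now the geometry of the saddle point. The optimised structure has a C8-C3 distance of 2.05 Å at the transition state. The forecast of 2.05 Å for C8-C3 was exactly right, which counts as a hit. For the carbon-oxygen contact the same structure shows a C6-O5 distance of 2.06 Å, and the forecast of 2.25 Å for C6-O5 was 0.19 Å too long.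

One note on terms: charges are IAO charges and bond orders are Wiberg bond orders in the IAO basis, at B3LYP-D3(BJ)/def2-SVP. The two forming bonds carry a C8-C3 bond order of 0.46 at the transition state and a C6-O5 bond order of 0.34. The carbonyl bond C3-O5 stands at a C3-O5 bond order of 1.45. In terms of progress, C8-C3 stands at 47% of its change in bond order, and C6-O5 stands at 35% of its change in bond order. The two forming bonds have made 41% of their change in bond order on average. The calculation reports a synchronicity of 0.86 at the transition state. The blind forecast that the transition state would be central holds: the saddle point is central. On the same geometries the more reliable ωB97M-V/def2-TZVP gives this step a barrier of 25.8 kcal/mol and a reaction energy of -29.4 kcal/mol.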